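Take the two bonds at stake in `N/[C-:4]=C/[N@@H+:1](N)[CH3:6]>>N/[C:4](=C/[NH:1]N)[CH3:6]`: C6-C4 forms and C6-N1 breaks. The steps of one class all share one pattern of changing bonds between the same elements; in this step a carbon-carbon bond forms and a carbon-nitrogen bond breaks; the members are steps that start from one molecule, taken from a public data set and computed anew. Membership goes by the changing bonds and by which of them share an atom, not by what else the molecule bears; the largest member has 10 non-hydrogen atoms.

What is the starting molecule, then? Read it from the left of the arrow. You have two carbons joined by a double bond, and each of them carries a nitrogen. C4 is one of these carbons: it bears an amino group and a formal negative charge, and it has no hydrogen. The other carbon bears one hydrogen and is bonded to N1. And what sits on N1? It carries the formal positive charge and four substituents: that carbon of the double bond, one hydrogen, an amino group and the methyl carbon C6. The two formal charges cancel, so the molecule as a whole is neutral. What is new on the right of the arrow? You find the C6-C4 bond, and C4 now bears a methyl group beside its amino group and is neutral. N1 is neutral too, bearing one hydrogen, an amino group and the carbon of the double bond.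

The two barriers told here count from the minimum at the reactant end of the path; in this class one molecule passes through the saddle point; all at B3LYP-D3(BJ)/def2-SVP in the gas phase, the geometries and harmonic frequencies too. The energy that vibrations keep at absolute zero, the zero-point energy, differs between starting point and saddle point: that difference is added to the electronic barrier. With zero-point energy the barrier of this step reads 37.0 kcal/mol, in electronic energy 39.9 kcal/mol: they differ by the correction, -2.9 kcal/mol. -1.7 kcal/mol is the median correction over 135 of the class's steps, and -2.8 kcal/mol to -1.0 kcal/mol holds four in five of them; the step told here lies under that range. With only the electronic barrier of a further step in hand: take off 1.7 kcal/mol, keep 1.1 kcal/mol as margin; at least four of five counted steps lay inside. Tried on this step: 39.9 kcal/mol with 1.7 kcal/mol taken off comes to 38.2 kcal/mol; the calculation gives 37.0 kcal/mol: 1.2 kcal/mol off, outside the margin.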